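Student: How far does the barrier of this step move between the two kinds of calculation, and what should I allow for on a next step of its class?

Tutor: Start with what sits on the reacting atoms in the drawn reaction, `[H]/N=[CH:4]/[C:7](C)=[C:5](/N)[NH:8]C>>[H]/N=[CH:4]/[NH:8]C.C[C:7]#[C:5]N`. The steps of one class all share one pattern of changing bonds between the same elements; in this step a carbon-nitrogen bond forms, a carbon-carbon bond breaks, a carbon-nitrogen bond breaks and a carbon-carbon double bond becomes a triple bond; the members are steps that start from one molecule, taken from a public data set and computed anew. For the class it counts which bonds change and which of them share an atom, nothing else in the molecule; no member has more than 10 non-hydrogen atoms.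

The reactant `[H]/N=[CH:4]/[C:7](C)=[C:5](/N)[NH:8]C` is a single open-chain molecule built around the carbon-carbon double bond C5-C7. C5 carries two nitrogens: an amino group and N8, an amine nitrogen with one hydrogen and a methyl group. C7 carries a methyl group and C4. C4 is an imine carbon, with one hydrogen and a double bond to a nitrogen that bears a hydrogen. N8 and C4 stand at the two ends of the chain N8, C5, C7, C4. In this one step N8-C4 forms, while C7-C4 and N8-C5 break. At the saddle point these reacting atoms form a ring of four atoms. One molecule gives two. The amidine `[H]/N=[CH:4]/[NH:8]C` is new: C4 now bears N8 in place of C7. The ynamine `C[C:7]#[C:5]N` has a triple bond between C5 and C7, with the amino group as the only substituent on C5 and the methyl group as the only substituent on C7.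

Electronic energies in the gas phase, barriers from the minimum at the reactant end of the path; both levels on geometries from B3LYP-D3(BJ)/def2-SVP. 98.6 kcal/mol at B3LYP-D3(BJ)/def2-SVP, 96.2 kcal/mol at ωB97M-V/def2-TZVP: this step's barrier moves by -2.4 kcal/mol between the two. In its class, 56 steps computed alike, the same change comes to +0.5 kcal/mol in the median and to between -3.4 kcal/mol and +5.5 kcal/mol in eight of ten: this step lies inside that span. In the median the class hardly moves, by +0.5 kcal/mol: what matters is the allowance; the barrier at ωB97M-V/def2-TZVP of a next step computed alike is estimated by its barrier at B3LYP-D3(BJ)/def2-SVP with the class's median added, give or take 5.0 kcal/mol: the sum lay that near in eight of ten or more of the steps counted. Taken as it is, this step's barrier at B3LYP-D3(BJ)/def2-SVP misses the one at ωB97M-V/def2-TZVP by 2.4 kcal/mol; once the median is added the distance is 2.9 kcal/mol (the sum: 99.1 kcal/mol): within the allowance; on this step the median added makes the miss larger, not smaller. This step is itself among the 56 steps counted.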